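I start with what hangs on the atoms that have to react, here in `N#Cc1ccc(/[CH:2]=[N+:7]2\CCC(=O)[N-:6]2)cc1.[CH2:3]=[O:1]>>N#Cc1ccc([C@H:2]2[N:7]3CCC(=O)[N:6]3[O:1][CH2:3]2)cc1`. C2 carries one hydrogen and a benzene ring with a cyano group in the para position, and it is double-bonded to N7. N7 bears the positive charge and is part of a five-membered ring. N6, its neighbour in that ring, bears the negative charge and is bonded to the ring's carbonyl carbon. On the other partner, C3 carries two hydrogens and is double-bonded to O1.

As drawn, from left to right, this step is a 1,3-dipolar cycloaddition of an azomethine imine to a carbonyl group. This way round is one of two ways in which these two partners could add; calculation alone does not settle which way such partners take in an experiment.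

The drawing tells me which bonds are involved. Two bonds form: C2-C3 and N6-O1. C2-N7 drops to a single bond, and C3-O1 drops to a single bond. A new ring closes through C2, C3, O1, N6 and N7, and it shares both nitrogens with the old ring. The charges on N6 and N7 are gone in the product, `N#Cc1ccc([C@@H]2CON3C(=O)CCN23)cc1`.

Anyone planning this step has two questions. How high is the barrier? And what number does each level of theory give for the same saddle point? The saddle point and the minima on both sides were optimised at B3LYP-D3(BJ)/def2-SVP. The other levels take these structures unchanged and work out the energy again.

Throughout, the level is B3LYP-D3(BJ)/def2-SVP in the gas phase, the energies are given in electronic energy and a barrier is counted from the separated molecules, unless something else is named. The calculation finds a barrier that comes to 16.2 kcal/mol above the separated molecules, in electronic energy at B3LYP-D3(BJ)/def2-SVP in the gas phase. The next figure for this saddle point is a barrier that comes to 21.0 kcal/mol above the separated molecules, in electronic energy at B3LYP/6-31G(d)//B3LYP-D3(BJ)/def2-SVP in the gas phase. Another basis set and the dispersion term give a barrier that comes to 20.2 kcal/mol above the separated molecules, in electronic energy at B3LYP-D3(BJ)/def2-TZVP//B3LYP-D3(BJ)/def2-SVP in the gas phase. The remaining level returns a barrier that comes to 18.1 kcal/mol above the separated molecules, in electronic energy at ωB97X-D/def2-TZVP//B3LYP-D3(BJ)/def2-SVP in the gas phase.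

Now the two ends of the path, taken in the same order. The step carries a reaction energy that comes to 9.1 kcal/mol between the separate, relaxed molecules of the two sides, in electronic energy at B3LYP-D3(BJ)/def2-SVP in the gas phase. The next entry is a reaction energy that comes to 13.9 kcal/mol between the separate, relaxed molecules of the two sides, in electronic energy at B3LYP/6-31G(d)//B3LYP-D3(BJ)/def2-SVP in the gas phase. After that stands a reaction energy that comes to 14.8 kcal/mol between the separate, relaxed molecules of the two sides, in electronic energy at B3LYP-D3(BJ)/def2-TZVP//B3LYP-D3(BJ)/def2-SVP in the gas phase. The set closes with a reaction energy that comes to 5.5 kcal/mol between the separate, relaxed molecules of the two sides, in electronic energy at ωB97X-D/def2-TZVP//B3LYP-D3(BJ)/def2-SVP in the gas phase.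

Back to the barrier, and to the shift at each level on those geometries. Taking the levels in the same order, in electronic energy in the gas phase, the change from B3LYP-D3(BJ)/def2-SVP to B3LYP/6-31G(d)//B3LYP-D3(BJ)/def2-SVP raises the barrier, counted from the separated molecules, by 4.8 kcal/mol. Next in line, in electronic energy in the gas phase, the change from B3LYP-D3(BJ)/def2-SVP to B3LYP-D3(BJ)/def2-TZVP//B3LYP-D3(BJ)/def2-SVP raises the barrier, counted from the separated molecules, by 4.0 kcal/mol. And for the last of the three, in electronic energy in the gas phase, the change from B3LYP-D3(BJ)/def2-SVP to ωB97X-D/def2-TZVP//B3LYP-D3(BJ)/def2-SVP raises the barrier, counted from the separated molecules, by 1.9 kcal/mol.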